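`[CH:6]#[N+:9][NH-:1].CC(C)C[CH:2]=[CH2:3]`

The ring of reacting atoms at the saddle point has five members, C6, N9, N1, C3 and C2, and the reaction that builds it is drawn as `[CH:6]#[N+:9][NH-:1].CC(C)C[CH:2]=[CH2:3]>>CC(C)C[C@H:2]1[CH:6]=[N:9][NH:1][CH2:3]1`. As drawn, from left to right, this step is a 1,3-dipolar cycloaddition of a nitrile imine to an alkene.

The nitrile imine is `[CH:6]#[N+:9][NH-:1]`, a chain of three heavy atoms. C6, at one end, carries one hydrogen and is joined to N9 by a triple bond. N9, in the middle, bears a formal positive charge and no hydrogen. N1, at the other end, bears a formal negative charge and one hydrogen, and a single bond is drawn between it and N9. Neither end of the chain carries a substituent beyond its hydrogen.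

The alkene is `CC(C)C[CH:2]=[CH2:3]`, with its double bond between C2 and C3. C3 is a methylene end with two hydrogens. C2 carries one hydrogen and an isobutyl group, whose methylene is joined to a carbon bearing two methyl groups and a hydrogen. None of the atoms of the isobutyl group takes part in a bond change.

Two bonds form, and each joins one molecule to the other. C6-C2 forms between the carbon end of the chain and the substituted alkene carbon. N1-C3 forms between the nitrogen end of the chain and the methylene end. C6-N9 drops to a double bond. C2-C3 drops to a single bond. No bond is drawn as breaking, and each of C6, N1, C2 and C3 holds the same hydrogens on both sides of the arrow.

The product `CC(C)C[C@H:2]1[CH:6]=[N:9][NH:1][CH2:3]1` is a five-membered ring of three carbons and two nitrogens, and its one double bond joins C6 and N9. N9 and N1 carry no formal charge there. C2 now bears four different groups, and the product is drawn with one defined configuration at that atom.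

B3LYP-D3(BJ)/def2-SVP for energies, geometries and harmonic frequencies alike, ideal gases at 298.15 K and 1 atm each; in this class two molecules meet at the saddle point, and barriers count from the separated molecules. Added here are the changes in zero-point energy and thermal enthalpy and the entropy term, which is minus the temperature times the change in entropy. In electronic energy 6.0 kcal/mol, in free energy 18.8 kcal/mol: this reaction's correction comes to +12.8 kcal/mol. The entropy term alone comes to +12.1 kcal/mol: at the saddle point two molecules move as one unit, and free motion has turned into vibration. Over 176 counted reactions of the class: a median of +13.2 kcal/mol, +12.5 kcal/mol to +14.3 kcal/mol for four in five; here it lies inside that range. What to try on a further reaction of the class: add 13.2 kcal/mol, allow a margin of 1.1 kcal/mol; at least four cases in five stayed inside that. For this reaction the sum is 19.2 kcal/mol, the computed barrier 18.8 kcal/mol: a gap of 0.4 kcal/mol, inside the margin.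

How often such an estimate holds was counted on some computed cases of the class; for further cases it may hold less often.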